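Of the bonds to make and break in `c12c(cccc1)cc(C(Nc1c[c:6]c(nc1)N(C(C)=O)C[CH:7]=[CH2:4])=O)o2>>C1N(C(C)=O)c2ncc(c[c:6]2[CH2:4][CH:7]1)NC(=O)c1cc2c(cccc2)o1`, one is drawn as forming, C4-C6, and none as breaking. The allyl double bond C4-C7 falls to a single bond. As drawn, the step is an attack of an aryl radical on an allyl group that closes a six-membered ring. The drawn radical centre in the reactant is C6, a carbon of the pyridine ring; in the product it is C7, which sits in the new ring.

Now the groups around the reacting atoms. C6 carries no hydrogen, only the unpaired electron. One neighbour of C6 is the ring carbon bearing the amide nitrogen, and that nitrogen holds both the acetyl group and the allyl chain. The other neighbour of C6 is a ring carbon with one hydrogen, and next to that stands the ring carbon bearing the benzofuran carboxamide. On the allyl chain, C4 is the outer alkene carbon, with two hydrogens. C7 is the inner one, with one hydrogen and a methylene link to the nitrogen.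

How near do C4 and C6 come at the saddle point? How far has the alkene bond stretched there? What does the closure cost, and where does the step finish?

In the calculation, the alkene shows C4-C7 at 1.32 Å at the reactant end. The new contact has C4-C6 at 2.32 Å in the transition structure, and the alkene bond beside it has C4-C7 at 1.35 Å in the transition structure. The new ring has a C4-C6 separation of 1.51 Å at the path's product end, alongside C4-C7 measuring 1.49 Å at the end of the path.

Behind both geometries and energies stands OrbMol v2, which is a neural network potential. For the energies, gas-phase electronic energy is meant, counted from the starting minimum. The calculation puts the ring closure at a barrier of 5.3 kcal/mol. For the whole step it finds a -39.4 kcal/mol reaction energy, from start to end of the path. The barrier belongs to a single starting conformer. The potential stands in for ωB97M-V in def2-TZVPD.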